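I look at the alkene first, `C1CC[C:4](C2OCCO2)=[CH:6]C1`. C4 carries the cyclic acetal, a five-membered ring with two oxygens, and it also carries a ring methylene of the six-membered carbocycle. C6, the other alkene carbon, carries one hydrogen and a ring methylene. The reagent is nitrous oxide, `[N-:3]=[N+:7]=[O:5]`, a chain of three atoms: the terminal nitrogen N3, the central nitrogen N7 and the oxygen O5. The two ends of that chain, N3 and O5, are the atoms that have to bond to the alkene, and they can be joined across C4 and C6 in two ways.

Path 1 is `[N-:3]=[N+:7]=[O:5].C1CC[C:4](C2OCCO2)=[CH:6]C1>>C1CC[C@:4]2(C3OCCO3)[N:3]=[N:7][O:5][C@@H:6]2C1`. Here O5-C6 forms and N3-C4 forms, and the carbon with the acetal ends up on nitrogen. Path 2 is `[N-:3]=[N+:7]=[O:5].C1CC[C:4](C2OCCO2)=[CH:6]C1>>C1CC[C@:4]2(C3OCCO3)[O:5][N:7]=[N:3][C@@H:6]2C1`. Here O5-C4 forms and N3-C6 forms, and the carbon with the acetal ends up on oxygen. On either path two bonds form, C4-C6 drops to a single bond and O5-N7 drops to a single bond. Both products are fused systems of a five-membered and a six-membered ring.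

The forecaster reasoned that the pi orbital of the alkene would have its larger coefficient at C6. It argued that positive character would sit best on C4 with its carbon substituents. The forecaster thought that N3 would engage most strongly in bond making and would go to C6. It reasoned that O5 would then close onto C4. The forecaster argued that path 1 would put the positive character on C6, a poorer arrangement. The forecaster judged that path 2 would have the lower barrier.

The level is ωB97M-V/def2-TZVP//B3LYP-D3(BJ)/def2-SVP in the gas phase, the energies are given in electronic energy and a barrier is counted from the separated molecules, unless something else is named. On the barriers, the blind forecast that path 2 would have the lower barrier does not hold: the barrier in electronic energy above the separated molecules at ωB97M-V/def2-TZVP//B3LYP-D3(BJ)/def2-SVP in the gas phase on path 2, 29.1 kcal/mol, and that on path 1, 29.1 kcal/mol, are about the same.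

Now the new bonds at the saddle points, where the reacting atoms form a ring of five atoms on both paths. Bond orders are Wiberg bond orders in the IAO basis and charges are IAO charges, at B3LYP-D3(BJ)/def2-SVP. With the acetal-bearing carbon bonding to nitrogen, O5-C6 stands at 36% of its change in bond order at the transition state of path 1, and N3-C4 stands at 44% of its change in bond order. Swapping the ends of the chain gives a second pair of new bonds, and there O5-C4 stands at 34% of its change in bond order at the transition state of path 2, and N3-C6 stands at 47% of its change in bond order. The transition state is central in both paths.

Setting the two saddle points next to each other, the barrier in electronic energy above the separated molecules at ωB97M-V/def2-TZVP//B3LYP-D3(BJ)/def2-SVP in the gas phase of path 1 and that of path 2 lie 0.0 kcal/mol apart, which counts as about the same. Path 2 and path 1 lie too close to name a winner.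

For the two fused products, the reaction energy in electronic energy between the separate, relaxed molecules of the two sides at ωB97M-V/def2-TZVP//B3LYP-D3(BJ)/def2-SVP in the gas phase on path 2, -14.1 kcal/mol, and that on path 1, -13.6 kcal/mol, are about the same.

Next come the atoms themselves. The two paths are about the same in the charge on O5 and the charge on N3, all at the transition state. The alkene carbons are the next atoms to read. Path 1 shows C4 with a charge of 0.00 e at the transition state of path 1 and C6 with a charge of -0.05 e. Path 2 shows C4 with a charge of 0.06 e at the transition state of path 2 and C6 with a charge of -0.13 e.

The energies of the geometry calculation allow one last comparison of the two saddle points: the barrier in electronic energy above the separated molecules at B3LYP-D3(BJ)/def2-SVP in the gas phase on path 2, 23.6 kcal/mol, and that on path 1, 24.1 kcal/mol, are about the same.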